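How far along its path does the saddle point of the step `CC(C)(C1CC1)[C:4]#[CH:6].C[BH:9]C>>CC(C)(C1CC1)[C:4](=[CH2:6])[B:9](C)C` lie, how does that go with the reaction energy inside its class and from class to class, and does this step go with its class?

The bonds to be made are C4-B9 and C6-H9, and the bond to be broken is B9-H9. Two bonds form and one breaks, all in the same step. The molecule `[CH:6]#[C:4]C(C)(C)C1CC1` is a terminal alkyne: C4 and C6 are the two carbons of its triple bond, and C6 is the end of the chain, carrying one hydrogen. The partner `C[BH:9]C` is a borane: B9 bears two methyl groups and H9, three substituents in all, and carries no formal charge. As drawn, from left to right, this step is a hydroboration of an alkyne by a free monomeric borane, boron and hydrogen adding to one side over four centres.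

The drawn structures show what stands at the reacting atoms. C4 is bonded to a quaternary carbon. That carbon bears two methyl groups and a cyclopropyl group in addition to C4. The cyclopropyl group is a ring of three carbons, and it is drawn intact on both sides of the arrow. C6 has no carbon substituent apart from C4.

In the product `[CH2:6]=[C:4]([B:9](C)C)C(C)(C)C1CC1`, B9 is bonded to C4, which places boron on the carbon that carries the quaternary centre. The former H9 sits on C6, the terminal carbon. C6 is now a methylene end with two hydrogens, the one it had from the start and the former H9. C4 bears three groups: B9, C6 and the quaternary carbon. C4-C6 is drawn as a triple bond in the alkyne and as a double bond in the product. B9 again has three substituents, its two methyl groups and C4, with H9 gone and C4 in its place. The two molecules give one product, with no other fragment on either side of the arrow, and every species drawn is neutral.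

The position of the saddle point is then a question about three bonds: how far C4-B9, C6-H9 and B9-H9 have each changed there, and how their mean stands among steps of the same class.

A bond's progress is the share made of its change in Wiberg bond order from end to end of the path; the energies, electronic, in the gas phase, at B3LYP-D3(BJ)/def2-SVP, count from the complex of the two partners. The step has a barrier of 7.3 kcal/mol and a reaction energy of -40.7 kcal/mol. The saddle point in numbers: C4-B9 1.94 Å (bond order 0.42), C6-H9 1.97 Å (bond order 0.07) and B9-H9 1.23 Å (bond order 0.83). The 92 steps of its class, computed alike, have a median of 28% for how far the three forming and breaking bonds have come at the saddle point, and eight of ten lie between 21% and 34%; here it is 21% on the mean: this step lies at the lower edge of that span, within a point of its end. These steps split at their median reaction energy, -48.9 kcal/mol: the more downhill half has its saddle points at a median of 26%, the other half at 29%: 3 points apart, the more downhill half the less far along, but step by step the tie is weak (a correlation of +0.27 between reaction energy and progress; under +0.50): in this class the two halves do not part clearly; this step is of the less downhill half. Three classes computed alike, in the order of their median reaction energies, each with that median and with the median of how far the bonds have come at its saddle points: this step's class, 92 steps: -48.9 kcal/mol, 28%; a transfer of two hydrogens from formic acid to a carbonyl group, drawn as one step, 198 steps: -17.6 kcal/mol, 42%; a sulfoxide syn elimination, 70 steps: +1.4 kcal/mol, 50%. On a next step of this step's class allow for 7 points to either side of the class's median: eight of ten or more of its steps lie within that. At the more reliable ωB97M-V/def2-TZVP the median reaction energy for the sulfoxide syn elimination would be about +10 kcal/mol in place of +1.4 kcal/mol.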